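`C[N+:3](C)(C)[N-:9][C:5](=[O:4])[c:8]1ccncc1`

Let us start with the drawing. N3 carries three methyl groups and a formal positive charge, and it is bonded directly to N9, which carries a formal negative charge. N9 is also bonded to the acyl carbon C5, and C5 holds O4 as its carbonyl oxygen. The remaining bond of C5 goes to C8, a carbon of a six-membered ring that holds one ring nitrogen.

Written out, the step is `C[N+:3](C)(C)[N-:9][C:5](=[O:4])[c:8]1ccncc1>>C[N:3](C)C.c1c[c:8]([N:9]=[C:5]=[O:4])ccn1`. Reading across the arrow, we tick off the changes: C8-N9 forms, C8-C5 breaks, N9-N3 breaks, and C5-N9 rises to a double bond. Both formal charges are gone on the right, where two neutral molecules stand.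

As drawn, from left to right, this step is a Curtius-type rearrangement of an N-acyl aminimide, the carbon group passing from the acyl carbon to nitrogen as the tertiary amine leaves.

Now, what number do we attach to the one saddle point of this step? From where do we count it? What does each level of theory give for it? And what happens to it inside a continuum medium?

We need a convention on the board: the level is ωB97M-V/def2-TZVP//B3LYP-D3(BJ)/def2-SVP in the gas phase and the energies are given in electronic energy, unless something else is named; a barrier is counted from the reactant at its lowest located minimum. Counted that way, the calculation gives a 40.5 kcal/mol barrier above the reactant at its lowest located minimum, in electronic energy at ωB97M-V/def2-TZVP//B3LYP-D3(BJ)/def2-SVP in the gas phase.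

One molecule stands on the left of the arrow. The path has a minimum of its own at the reactant end, and counting from there we write a 40.5 kcal/mol barrier above the minimum at the reactant end of the path, in electronic energy at ωB97M-V/def2-TZVP//B3LYP-D3(BJ)/def2-SVP in the gas phase.

Next comes the level of theory, and one set of structures, the saddle point and the minima on both sides as optimised at B3LYP-D3(BJ)/def2-SVP, gives a barrier in electronic energy above the reactant at its lowest located minimum in the gas phase of 36.7 kcal/mol at B3LYP-D3(BJ)/def2-SVP, 33.1 kcal/mol at B3LYP/6-31G(d), 41.1 kcal/mol at M06-2X/def2-TZVP, 40.3 kcal/mol at PBE0-D3(BJ)/def2-SVP and 40.5 kcal/mol at ωB97M-V/def2-TZVP.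

We write the differences beside these entries, one at a time. First on the board, set against B3LYP-D3(BJ)/def2-SVP, B3LYP/6-31G(d)//B3LYP-D3(BJ)/def2-SVP lowers the barrier, counted from the reactant at its lowest located minimum, by 3.6 kcal/mol, both in electronic energy in the gas phase. Beside the next entry we note that set against B3LYP-D3(BJ)/def2-SVP, PBE0-D3(BJ)/def2-SVP//B3LYP-D3(BJ)/def2-SVP raises the barrier, counted from the reactant at its lowest located minimum, by 3.6 kcal/mol, both in electronic energy in the gas phase. The third line is that set against B3LYP-D3(BJ)/def2-SVP, M06-2X/def2-TZVP//B3LYP-D3(BJ)/def2-SVP raises the barrier, counted from the reactant at its lowest located minimum, by 4.4 kcal/mol, both in electronic energy in the gas phase.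

Last, we surround the molecule with a continuum, one solvent in two models and then another solvent in two models. We begin with the first model: going from the gas phase to a conductor-like polarizable continuum model of acetonitrile at B3LYP-D3(BJ)/def2-SVP, in electronic energy, raises the barrier, counted from the reactant at its lowest located minimum, by 5.0 kcal/mol. For that solvent's second model, going from the gas phase to the SMD (solvation model based on density) continuum model of acetonitrile at B3LYP-D3(BJ)/def2-SVP, in electronic energy, raises the barrier, counted from the reactant at its lowest located minimum, by 4.8 kcal/mol. Turning to the other solvent, going from the gas phase to a conductor-like polarizable continuum model of toluene at B3LYP-D3(BJ)/def2-SVP, in electronic energy, raises the barrier, counted from the reactant at its lowest located minimum, by 2.7 kcal/mol. Its second model stands beside it: going from the gas phase to the SMD (solvation model based on density) continuum model of toluene at B3LYP-D3(BJ)/def2-SVP, in electronic energy, raises the barrier, counted from the reactant at its lowest located minimum, by 2.0 kcal/mol.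

Where does the step lead? The path ends with a reaction energy of -22.4 kcal/mol between the minima at the two ends of the path, in electronic energy at ωB97M-V/def2-TZVP//B3LYP-D3(BJ)/def2-SVP in the gas phase. The board also carries a reaction energy of -27.1 kcal/mol between the minima at the two ends of the path, in electronic energy at B3LYP-D3(BJ)/def2-SVP in the gas phase.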